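Let us begin with what is on the board. The diene is `Cl[C:9]1=[CH:2]CC[CH:8]=[CH:1]1`, a ring of six carbons with a chlorine on C9, and its two ends are C2 and C8. Its partner in one reaction is `[CH2:7]=[CH:4][N+](=O)[O-]`, in the other `[CH2:7]=[CH:4]C=O`: a two-carbon alkene with a bare methylene end at C7 and a group on C4, the nitro group in the nitro member and the formyl group in the formyl member. Two bonds form, C2-C7 and C8-C4. C9-C1 rises to a double bond, while C2-C9, C1-C8 and C7-C4 drop to single bonds. The group we change stands directly on C4, an atom that gains a bond, and C7 is its neighbour. The diene is the same in both reactions.

That leaves us with some questions. What happens to the barrier when one group replaces the other? How far has each new bond come at the transition state? What charge sits on C4, the carbon that carries the group?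

Barriers are counted from the separated molecules; unless something else is named they are given in electronic energy, in the gas phase, at ωB97M-V/def2-TZVP//B3LYP-D3(BJ)/def2-SVP. Putting the two reactions next to each other, from the formyl member to the nitro member the barrier in electronic energy above the separated molecules at ωB97M-V/def2-TZVP//B3LYP-D3(BJ)/def2-SVP in the gas phase goes down by 2.5 kcal/mol, from 17.0 kcal/mol to 14.5 kcal/mol.

Now we look at each transition state in turn. The charges are IAO charges and the bond orders are of Wiberg's kind, in the IAO basis, at B3LYP-D3(BJ)/def2-SVP. In the nitro member the reacting atoms form a ring of six atoms, endo; in the formyl member they form a ring of six atoms, endo and s-cis. The new bond at the carbon with the group is C8-C4, and the other new bond is C2-C7. Which of the two has come further in each member? At the transition state of the nitro member, C2-C7 is further along than C8-C4, and at the transition state of the formyl member, C2-C7 is further along than C8-C4. Along the path as a whole, the transition state is early in both members. Going through the two members item by item, the two members are about the same in the share of its change in bond order that C2-C7 has made, the share of its change in bond order that C8-C4 has made, the charge on C2 and the charge on C8, all at the transition state.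

Now the carbon that carries the group. The charge on C4 at the transition state of the formyl member, -0.22 e, is more negative than that at the transition state of the nitro member, -0.13 e. At the methylene end, the nitro member shows -0.25 e on C7 at the transition state of the nitro member, and the formyl member shows -0.23 e on C7 at the transition state of the formyl member.

Where does the step end? The reaction energy in electronic energy between the separate, relaxed molecules of the two sides at ωB97M-V/def2-TZVP//B3LYP-D3(BJ)/def2-SVP in the gas phase for the formyl member, -38.3 kcal/mol, is higher than that for the nitro member, -43.5 kcal/mol.

We return to the barriers for one more pair of numbers, taken with the method of the geometries. The barrier in electronic energy above the separated molecules at B3LYP-D3(BJ)/def2-SVP in the gas phase for the formyl member, 9.1 kcal/mol, is higher than that for the nitro member, 6.5 kcal/mol.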